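`CC(=O)[C:1]#[N+:4][O-:9].c1csc([CH:6]=[CH2:8])n1`

On seeing the two structures, the forecaster thought of a cycloaddition in which a three-atom unit adds across a vinyl group and closes a ring. The forecaster reasoned that the acetyl group on C1 would pull down the empty orbital of that unit. It reasoned that C8 should be the nucleophilic end of the alkene, and that the thiazole ring on C6 should steady whatever charge or radical character gathers there. The carbon-carbon contact was expected to be the tighter of the two at the saddle point, since the forecaster thought overlap would be strongest at the unsubstituted terminus. The oxygen-carbon contact was expected to stay wider, because the forecaster judged oxygen to be the weaker end of the three-atom unit and C6 to be encumbered by its ring. For the barrier, the forecaster argued that a good electronic match between the reactants should keep it down, while the loss of the alkene's conjugation should keep it from vanishing. The forecaster concluded that the saddle would come before the midpoint, because both new bonds should still be long and the addition should release energy.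

The drawn reaction is `CC(=O)[C:1]#[N+:4][O-:9].c1csc([CH:6]=[CH2:8])n1>>CC(=O)[C:1]1=[N:4][O:9][C@H:6](c2nccs2)[CH2:8]1`. For the names used below, partner A is `CC(=O)[C:1]#[N+:4][O-:9]`, which bears C1, N4 and O9, and partner B is `[CH2:8]=[CH:6]c1nccs1`, which bears C6 and C8. As drawn, C1-C8 forms and O9-C6 forms, and the product holds a five-membered ring with the thiazole on C6 and the acetyl group on C1.

Geometry comes before energy. The optimised saddle point has C1-C8 at 2.19 Å at the transition state. The forecast of 2.20 Å for C1-C8 was 0.01 Å too long, which counts as a hit. The second contact of the same structure appears as O9-C6 at 2.69 Å. On this distance, the forecast of 2.50 Å for O9-C6 was 0.19 Å too short. For reference, the closed ring shows C1-C8 at 1.51 Å at the product end of the path and O9-C6 at 1.46 Å. The saddle point carries a single imaginary frequency of 346i cm-1, and of the stretching of the two forming bonds in the imaginary mode, C1-C8 makes up 80%.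

How high does this structure lie? A convention is needed here: barriers are counted from the separated molecules; unless something else is named they are given in electronic energy, in the gas phase, at M06-2X/def2-TZVP//B3LYP-D3(BJ)/def2-SVP. What each reactant pays to reach its shape at the saddle point is given by a decomposition: the 12.6 kcal/mol of electronic energy to distort partner A, the 2.2 kcal/mol of electronic energy to distort partner B and the electronic interaction energy of -12.4 kcal/mol between them add up to the barrier of 2.4 kcal/mol in electronic energy above the separated molecules at B3LYP-D3(BJ)/def2-SVP in the gas phase. The choice of functional and basis set matters for the height, and keeping the structures of the saddle point and of the minima on both sides as B3LYP-D3(BJ)/def2-SVP gave them, the barrier in electronic energy above the separated molecules in the gas phase is 2.4 kcal/mol at B3LYP-D3(BJ)/def2-SVP, 7.3 kcal/mol at M06-2X/6-311+G(d,p), 6.7 kcal/mol at ωB97X-D/def2-SVP, 8.9 kcal/mol at ωB97X-D/def2-TZVP and 9.1 kcal/mol at M06-2X/def2-TZVP. As to the height, the blind forecast of 11.0 kcal/mol for the barrier in electronic energy above the separated molecules at M06-2X/def2-TZVP//B3LYP-D3(BJ)/def2-SVP in the gas phase was 1.9 kcal/mol too high, which counts as a hit. The computed energy change of the whole addition is a -49.8 kcal/mol reaction energy in electronic energy between the separate, relaxed molecules of the two sides at M06-2X/def2-TZVP//B3LYP-D3(BJ)/def2-SVP in the gas phase.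

What remains is the place of the saddle point along the path. For this question, bond orders are Wiberg bond orders in the IAO basis and charges are IAO charges, at B3LYP-D3(BJ)/def2-SVP. In these terms C1-C8 has covered 27% of the way to its product bond order at the transition state, and O9-C6 has covered 13% of the way to its product bond order. The calculation also reports that on average the two forming bonds stand at 20% of their change in bond order. Regarding that position, the blind forecast that the transition state would be early holds: the transition state is early.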